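One bond has to be made in `C[C:4](=[CH2:6])[N-:1][N+:3]#[C:9]c1ccncc1>>C[C:4]1=[N:1][N:3]=[C:9](c2ccncc2)[CH2:6]1`: C9-C6. None is drawn as broken. The atoms C6, C4, N1, N3 and C9 form an open chain in the reactant, with a methylene end at C6 and the pyridine ring on C9, and the new bond joins the two ends of that chain. N1 carries the formal negative charge and N3 the formal positive one; the product carries neither. C4 keeps its methyl group.

In the drawing C4-C6 drops to a single bond and N1-C4 rises to a double bond. C9-N3 stands triple on the left and double on the right. The link from N1 to N3 is drawn single on both sides. The product has a five-membered ring. In it N1 is joined to C4 and N3 to C9 by double bonds, and C6 stands as a methylene between C4 and C9. The step drawn here, read from left to right, is a 1,5-electrocyclisation of an N-vinyl nitrile imine.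

Numbers now enter, and two conventions go with them. The level is B3LYP-D3(BJ)/def2-SVP in the gas phase, the energies are given in electronic energy and a barrier is counted from the minimum at the reactant end of the path, unless something else is named. By bond order is meant the Wiberg bond order in the IAO basis.

Three matters stand open: the height of the barrier, the place of the transition state on the path, and the extent of C9-C6 there. The atoms to watch along the way are C9 and C6. What do their distance and the energy come to on the way up? At 24% of the stretch of the path in which the bonds change, the electronic energy at B3LYP-D3(BJ)/def2-SVP in the gas phase is 17.5 kcal/mol above the minimum at the reactant end of the path, with C9-C6 at 2.48 Å (bond order 0.24).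

Where does the transition state lie? The transition state lies at 31% of the stretch of the path in which the bonds change.

How high is the barrier? The calculation puts it at a barrier of 17.9 kcal/mol above the minimum at the reactant end of the path, in electronic energy at B3LYP-D3(BJ)/def2-SVP in the gas phase. Beside it stands a barrier of 14.1 kcal/mol above the minimum at the reactant end of the path, in electronic energy at ωB97M-V/def2-TZVP//B3LYP-D3(BJ)/def2-SVP in the gas phase.

How far has C9-C6 come at that saddle point? At the transition state the forming bond stands at 27% of its change in bond order; under 40% counts as early and over 60% as late, so it is early; the per cent of the stretch measures something else, the place on the way.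

And where on the stretch does C9-C6 reach the middle of its change? C9-C6 reaches half of its change at 48% of the stretch of the path in which the bonds change. The path has a single stage.

What do C9-C6 and the energy look like past the barrier? At 78% of the stretch of the path in which the bonds change, the electronic energy at B3LYP-D3(BJ)/def2-SVP in the gas phase is 6.1 kcal/mol below the minimum at the reactant end of the path, with C9-C6 at 1.89 Å (bond order 0.84). At 78% of that stretch the path is not yet at its end: the energy there lies 34.2 kcal/mol above the minimum at the product end of the path. The step carries a -40.3 kcal/mol reaction energy between the minima at the two ends of the path, in electronic energy at B3LYP-D3(BJ)/def2-SVP in the gas phase. With the geometries unchanged, a better level, ωB97M-V/def2-TZVP, gives this step a reaction energy of -52.1 kcal/mol.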